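`CC(C)/[CH:2]=[S+:1]/[O-:4].C/[CH:3]=[CH:9]\c1ccoc1>>CC(C)[C@@H:2]1[S:1][O:4][C@@H:3](C)[C@H:9]1c1ccoc1`

`CC(C)/[CH:2]=[S+:1]/[O-:4].C/[CH:3]=[CH:9]\C(F)(F)F>>CC(C)[C@@H:2]1[S:1][O:4][C@@H:3](C)[C@H:9]1C(F)(F)F`

The two reactions drawn here belong to one class: read from left to right, each is a 1,3-dipolar cycloaddition of a sulfine (a thiocarbonyl oxide) to an alkene.

The single change between the two structures lies on C9 of the alkene: the 3-furyl member carries a furan ring there, joined through the ring carbon at position three, and the trifluoromethyl member carries a carbon bearing three fluorine atoms. The sulfine is the same molecule in each case: an isopropyl group stands on C2, C2 is double-bonded to S1, and S1 is bonded to O4, with a formal positive charge on S1 and a formal negative charge on O4. In each alkene, C3 bears a methyl group and a hydrogen, and C9 bears a hydrogen beside the varied group. Two bonds form in both members: O4-C3, and C2-C9, which ties the carbon bearing the varied group directly to the sulfine. The varied group thus sits on an atom that takes up a new bond. C2-S1 drops to a single bond, and C9-C3 drops to a single bond. S1 and O4 stay joined, and the formal charges are gone. Each product is a five-membered ring of S1, C2, C9, C3 and O4 that keeps the isopropyl, methyl and varied groups on C2, C3 and C9.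

Either member's barrier starts from the separated molecules; a gap is called only where it is larger than 1.0 kcal/mol; the energies in both media rest on the geometries optimised in the gas phase; electronic energy and the level B3LYP-D3(BJ)/def2-SVP hold for every barrier here.

In the gas phase, the 3-furyl member has a barrier of 7.2 kcal/mol and the trifluoromethyl member one of 4.8 kcal/mol: the two lie 2.4 kcal/mol apart, and the trifluoromethyl member has the lower barrier.

In a conductor-like polarizable continuum model of toluene the barrier is 8.8 kcal/mol for the 3-furyl member and 6.6 kcal/mol for the trifluoromethyl member; the gap is 2.2 kcal/mol, and the lower barrier is the trifluoromethyl member's.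

Set against the gas phase, the conductor-like model of toluene moves the 3-furyl member's barrier by +1.6 kcal/mol and the trifluoromethyl member's by +1.8 kcal/mol; the gap between the two, counted as the trifluoromethyl member's barrier less the 3-furyl member's, changes from -2.4 kcal/mol to -2.2 kcal/mol, by 0.2 kcal/mol.

Across 436 counted pairs of 356 reactions in this class, 1.2 kcal/mol is the median size of a barrier's move and 0.3 kcal/mol that of a gap's; eight of ten gaps move by 0.6 kcal/mol or less; of the 297 pairs whose gap is called in the gas phase, the order is kept in the conductor-like model of toluene by 272, turned round by none and too close to call for 25; the count holds this pair too.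

For a further pair of this class, the estimate of the gap in the conductor-like model of toluene is the gap in the gas phase, to within 0.6 kcal/mol in eight cases of ten; against a gap's 0.3 kcal/mol, a barrier's own median move is 1.2 kcal/mol: twice as much or more; the 0.6 kcal/mol comes from the spread of the gaps' moves and holds nothing of the error of the continuum model.

This pair's gap moves by 0.2 kcal/mol, within the 0.6 kcal/mol that eight of ten keep; and the order stands: the lower barrier is the trifluoromethyl member's in the gas phase and in the conductor-like model of toluene.

How often such an estimate holds was counted on some computed cases of the class; for further cases it may hold less often.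

A basis as small as def2-SVP describes oxidised sulfur poorly. B3LYP-D3(BJ)/def2-SVP puts the gas-phase barriers too low: on the same geometries ωB97M-V/def2-TZVP gives 18.4 kcal/mol for the 3-furyl member and 17.4 kcal/mol for the trifluoromethyl member. By those values the two barriers are too close to rank. In toluene, by the same solvent shifts as above, they become 20.0 kcal/mol for the 3-furyl member and 19.2 kcal/mol for the trifluoromethyl member, so there the two barriers are too close to rank.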